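I start with the drawing: `O=C1CC[N+:8](=[CH2:5])[N-:6]1.CC(C)(C)[C:1]#[CH:4]>>CC(C)(C)[C:1]1=[CH:4][CH2:5][N:8]2CCC(=O)[N:6]21`. On the left, C5 is a methylene end double-bonded to N8, which bears the positive charge. N8 is bonded directly to N6, which bears the negative charge. N6 also sits next to the carbonyl carbon. That molecule holds a five-membered ring. In the partner, C1 carries the tert-butyl group and C4 carries only hydrogen. Two bonds must form: C5-C4 and N6-C1. C5-N8 drops to a single bond. C4-C1 drops to a double bond.

As drawn, from left to right, this step is a 1,3-dipolar cycloaddition of an azomethine imine to an alkyne.

Now I ask what a forecaster made of these structures. The forecaster reasoned that two pi bonds would be traded for two sigma bonds. It reasoned that the dipole would lose its charge separation on closing. The forecaster concluded that the reaction should be strongly exothermic. Then it turned to the climb. The forecaster reasoned that the acyl group would moderate the nucleophilic end at N6. It expected a cost from bringing the tert-butyl group near N6. It expected a further cost from bending the linear alkyne.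

I need a convention before I touch a number. Unless the sentence names something else, read every energy as electronic energy at ωB97M-V/def2-TZVP on geometries from B3LYP-D3(BJ)/def2-SVP in the gas phase and every barrier as measured from the separated molecules. The calculation assigns this step a barrier that comes to 9.6 kcal/mol in electronic energy above the separated molecules at ωB97M-V/def2-TZVP//B3LYP-D3(BJ)/def2-SVP in the gas phase. Concerning the height of that climb, the blind forecast of 17.0 kcal/mol for the barrier in electronic energy above the separated molecules at ωB97M-V/def2-TZVP//B3LYP-D3(BJ)/def2-SVP in the gas phase proved 7.4 kcal/mol too high.

I take one kind of energy at a time and commit to each. Zero-point energy comes on next, and the step shows a barrier that comes to 10.8 kcal/mol in electronic energy with zero-point energy above the separated molecules at ωB97M-V/def2-TZVP//B3LYP-D3(BJ)/def2-SVP in the gas phase. Enthalpy is my next stop, where I find a barrier that comes to 10.3 kcal/mol in enthalpy above the separated molecules at ωB97M-V/def2-TZVP//B3LYP-D3(BJ)/def2-SVP in the gas phase. With free energy in the harmonic treatment, the saddle point stands at a barrier that comes to 23.7 kcal/mol in free energy (harmonic, 1 atm) above the separated molecules at ωB97M-V/def2-TZVP//B3LYP-D3(BJ)/def2-SVP in the gas phase. Treating the low modes after Grimme, I arrive at a barrier that comes to 24.0 kcal/mol in free energy (low modes after Grimme, 1 atm) above the separated molecules at ωB97M-V/def2-TZVP//B3LYP-D3(BJ)/def2-SVP in the gas phase.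

One more choice remains. The standard state of a free energy for dissolved molecules is unit molar concentration, whereas a gas is referred to a fixed pressure. The harmonic treatment on this footing gives a barrier that comes to 21.9 kcal/mol in free energy (harmonic, 1 M) above the separated molecules at ωB97M-V/def2-TZVP//B3LYP-D3(BJ)/def2-SVP in the gas phase. The Grimme treatment on the same footing gives a barrier that comes to 22.1 kcal/mol in free energy (low modes after Grimme, 1 M) above the separated molecules at ωB97M-V/def2-TZVP//B3LYP-D3(BJ)/def2-SVP in the gas phase.

Now I follow the step to where it leads. The path ends with a -52.7 kcal/mol reaction energy in electronic energy between the minima at the two ends of the path at ωB97M-V/def2-TZVP//B3LYP-D3(BJ)/def2-SVP in the gas phase. The geometry method has a -53.7 kcal/mol reaction energy in electronic energy between the minima at the two ends of the path at B3LYP-D3(BJ)/def2-SVP in the gas phase. The separated molecules show a -59.5 kcal/mol reaction energy in electronic energy between the separate, relaxed molecules of the two sides at ωB97M-V/def2-TZVP//B3LYP-D3(BJ)/def2-SVP in the gas phase. The blind forecast of -55.0 kcal/mol for the reaction energy in electronic energy between the separate, relaxed molecules of the two sides at ωB97M-V/def2-TZVP//B3LYP-D3(BJ)/def2-SVP in the gas phase proved 4.5 kcal/mol too high.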